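`COC(=O)[C:2]1=[C:5](c2ccc(F)cc2)[N:3](C)[C:7](=[O:4])[C:9]1=[O:10]`

The question: what does this step do to its five-membered ring, bond by bond, and what stands on each side of it?

The answer begins with the substituents. C2 carries the ester group, a methyl ester, C5 carries a para-fluorophenyl group, and N3 carries a methyl group; C7 and C9 are neighbouring ring carbonyl carbons, with O4 on C7 and O10 on C9. The reaction as drawn is `COC(=O)[C:2]1=[C:5](c2ccc(F)cc2)[N:3](C)[C:7](=[O:4])[C:9]1=[O:10]>>COC(=O)[C:2](/[C:5](c1ccc(F)cc1)=[N:3]/C)=[C:9]=[O:10].[C-:7]#[O+:4]`. The step drawn here, read from left to right, is a loss of carbon monoxide from a pyrrole-2,3-dione to an imidoylketene.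

The reactant, `COC(=O)[C:2]1=[C:5](c2ccc(F)cc2)[N:3](C)[C:7](=[O:4])[C:9]1=[O:10]`, is a ring of C2, C5, N3, C7 and C9, with a double bond between C2 and C5. The ring bond N3-C7 is an amide bond, and C7-C9 joins the two carbonyl carbons. Two bonds break: N3-C7 and C7-C9. No new bond joins atoms that were apart in the reactant; each remaining change lies between atoms already bonded. C7 has O4 as its sole partner on the product side and departs with it as carbon monoxide, `[C-:7]#[O+:4]`, drawn with a triple bond between the two atoms, the negative formal charge on C7 and the positive one on O4. The other product, `C/[N:3]=[C:5](/[C:2](=[C:9]=[O:10])C(=O)OC)c1ccc(F)cc1`, is an open chain. In it, N3-C5 rises to a double bond, the imine bond, while C2-C5 drops to a single bond and C9-C2 rises to a double bond. C2 links the imine carbon C5, the ester carbonyl carbon and C9. C9 is the ketene carbon, double-bonded on one side to C2 and on the other to O10.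

Both levels are run on one set of geometries, from B3LYP-D3(BJ)/def2-SVP; reaction energies are differences between the separate, relaxed molecules of the two sides; the energies are electronic, in the gas phase. At B3LYP-D3(BJ)/def2-SVP this step's reaction energy is 40.3 kcal/mol; at B3LYP-D3(BJ)/def2-TZVP it is 31.0 kcal/mol, a shift of -9.3 kcal/mol. Among the 226 steps counted for this class, the shift has a median of -9.1 kcal/mol, eight of ten from -9.6 kcal/mol to -8.5 kcal/mol; this step, one of those counted, lies inside that span. As to a further step of the class, its reaction energy at B3LYP-D3(BJ)/def2-SVP less 9.1 kcal/mol stands for the one at B3LYP-D3(BJ)/def2-TZVP, with a margin of 0.6 kcal/mol, as far as that span reaches from the median; the margin is on the shift between the two levels alone, not on how accurate either level is. Worked on this step, 40.3 kcal/mol less 9.1 kcal/mol makes 31.2 kcal/mol, where B3LYP-D3(BJ)/def2-TZVP gives 31.0 kcal/mol; 0.2 kcal/mol apart, inside the margin.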